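`C[N-:4][N+:6]#[C:7]C(F)(F)F.COC(=O)[CH:5]=[CH2:8]`

Let us start with the bonds. Two new bonds have to be made here, C7-C8 and N4-C5, and nothing is broken outright. The two molecules are `C[N-:4][N+:6]#[C:7]C(F)(F)F` and `COC(=O)[CH:5]=[CH2:8]`, and what comes out is `COC(=O)[C@H:5]1[N:4](C)[N:6]=[C:7](C(F)(F)F)[CH2:8]1`.

Read the first molecule with me. N4 carries a methyl group and a formal negative charge, N6 next to it carries a formal positive charge, and C7 is drawn with a triple bond to N6 and holds the trifluoromethyl group. The second molecule is an alkene: C5 bears the methyl ester group, and C8 is the methylene end. What does the drawing of the product tell you? C7 is joined to C8 and N4 is joined to C5, so a ring closes, made of N4, N6, C7, C8 and C5. C7-N6 drops to a double bond, and C8-C5 drops to a single bond. At the transition state the reacting atoms form a ring of five atoms, and the ester carbonyl group is s-trans to the reacting C8-C5 double bond.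

Now the open questions. How high is the barrier? Where on the path does the transition state lie? How long are the two new bonds there, and how long are they at the product end? Does the path run in one go, or is there a stop on the way?

We need two conventions, so note them down. For the energies, the level is B3LYP-D3(BJ)/def2-SVP in the gas phase and the energies are given in electronic energy, unless something else is named; a barrier is counted from the complex of the two partners. For the bonds, bond orders are Wiberg bond orders in the IAO basis.

Take the last question at once: the path has a single stage. You therefore have one saddle point to look for. Where is it? By the calculation, the transition state comes at 29% of the stretch of the path in which the bonds change, and judged by how far the bond changes have come, the transition state is early.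

Look at the molecule at that place, and keep your eye on the two gaps that must close, one between carbon atoms and one between nitrogen and carbon: 29% into the stretch of the path in which the bonds change, the electronic energy at B3LYP-D3(BJ)/def2-SVP in the gas phase stands at 4.7 kcal/mol above the complex of the two partners; C7-C8 is 2.33 Å long (bond order 0.24), N4-C5 is 2.54 Å long (0.14).

How high is that, counted as a barrier? The climb comes out as a barrier of 4.7 kcal/mol in electronic energy above the complex of the two partners at B3LYP-D3(BJ)/def2-SVP in the gas phase. A second level, applied to the same geometries, yields a barrier of 7.3 kcal/mol in electronic energy above the complex of the two partners at ωB97M-V/def2-TZVP//B3LYP-D3(BJ)/def2-SVP in the gas phase.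

What about the midpoints of the two new bonds? Each has its own mark on the path. On the carbon side, C7-C8 is half changed at 47% of the stretch of the path in which the bonds change. On the nitrogen side, N4-C5 is half changed at 61% of that stretch.

Now walk on to the product end. Look again at the same two distances and their bond orders, and at where the energy stands once the ring is in place: 99% into the stretch of the path in which the bonds change, the electronic energy at B3LYP-D3(BJ)/def2-SVP in the gas phase stands at 47.5 kcal/mol below the complex of the two partners; C7-C8 is 1.54 Å long (bond order 0.98), N4-C5 is 1.65 Å long (0.86).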